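`c1csc([C:1]#[N+:2][O-:9])c1.FC(F)(F)[CH:5]=[CH2:8]`

We start at the whiteboard with the ring of five atoms in which the bonds change, C1, N2, O9, C5 and C8, and we write the step out in full: `c1csc([C:1]#[N+:2][O-:9])c1.FC(F)(F)[CH:5]=[CH2:8]>>FC(F)(F)[C@H:5]1[O:9][N:2]=[C:1](c2cccs2)[CH2:8]1`.

The step drawn here, read from left to right, is a 1,3-dipolar cycloaddition of a nitrile oxide to an alkene. Partner A is `[O-:9][N+:2]#[C:1]c1cccs1`, which bears C1, N2 and O9, and partner B is `[CH2:8]=[CH:5]C(F)(F)F`, which bears C5 and C8.

Let us read the drawing slowly. C1 carries the thiophene ring and is joined to N2, and N2 is joined to O9. N2 bears the positive formal charge and O9 the negative one. In partner B, C5 carries the trifluoromethyl group, and C8 is the methylene end. Two bonds form: C1-C8 and O9-C5. C8-C5 drops to a single bond, and C1-N2 drops to a double bond. The product is a five-membered ring that holds all five of our atoms.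

Now our questions. Does the path pass through an intermediate, or does it cross a single saddle point? How long are the two new contacts at the top? Where does that point lie between reactant and product? What does it cost to bend each partner into shape, how high is the climb, and where does the step end?

The path has a single stage, and the saddle point has a single imaginary frequency of 384i cm-1. The optimised structure there has C1-C8 at 2.19 Å and O9-C5 at 2.33 Å at the transition state. At the other end of the path we find C1-C8 measuring 1.51 Å at the product end of the path and O9-C5 measuring 1.44 Å.

Lengths alone leave us short of a common scale, so we turn to bond orders. For this discussion, by bond order is meant the Wiberg bond order in the IAO basis, by charge the IAO charge, at B3LYP-D3(BJ)/def2-SVP. C1-C8 stands at 31% of its change in bond order at the transition state, and O9-C5 stands at 22% of its change in bond order. On average the two forming bonds stand at 26% of their change in bond order, and this is an early transition state. The bonds already present in the partners show a bond order of 2.04 for C1-N2 at the transition state, a bond order of 1.65 for C8-C5 and a bond order of 1.43 for O9-N2.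

Now we come to the energies. Here the level is PBE0-D3(BJ)/def2-TZVP//B3LYP-D3(BJ)/def2-SVP in the gas phase, energies are told in electronic energy and a barrier is measured from the complex of the two partners, save where something else is named. What about the price of bending each partner? The electronic distortion energy of partner A at B3LYP-D3(BJ)/def2-SVP in the gas phase, 17.3 kcal/mol, is larger than that of partner B, 4.9 kcal/mol. The partners also attract each other at this geometry, and the balance reads like this on our board: the 17.3 kcal/mol of electronic energy to distort partner A, the 4.9 kcal/mol of electronic energy to distort partner B and the electronic interaction energy of -14.1 kcal/mol between them add up to the barrier of 8.1 kcal/mol in electronic energy above the separated molecules at B3LYP-D3(BJ)/def2-SVP in the gas phase.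

How high is the climb from the complex? The calculation gives a barrier of 14.1 kcal/mol in electronic energy above the complex of the two partners at PBE0-D3(BJ)/def2-TZVP//B3LYP-D3(BJ)/def2-SVP in the gas phase. And where does the step end? The path closes with a reaction energy that comes to -45.1 kcal/mol in electronic energy between the minima at the two ends of the path at PBE0-D3(BJ)/def2-TZVP//B3LYP-D3(BJ)/def2-SVP in the gas phase.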